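Take the step as drawn, `COc1cccc([C:5]#[N+:1][N-:4][C:2](OC)=[O:8])c1>>COc1cccc(-[c:5]2[o:8][c:2](OC)[n:4][n:1]2)c1`, and start with what sits on the reacting atoms. C5 carries a benzene ring, and that ring has a methoxy group meta to C5. N4 carries a methoxycarbonyl group: its carbon is C2, its carbonyl oxygen is O8, and C2 also holds the methoxy oxygen of that group.

As drawn, from left to right, this step is a ring closure of an N-acyl nitrile imine to a 1,3,4-oxadiazole. The ring closes through the carbonyl oxygen of the alkoxycarbonyl group on nitrogen, not through that group's alkoxy oxygen.

What is the molecule on the left? It is an open chain as far as the reacting atoms go. Read along it: C5 is triple-bonded to N1, N1 is singly bonded to N4, N4 is singly bonded to C2, and C2 is double-bonded to O8. You will see two formal charges on it, plus on N1 and minus on N4, and the molecule as a whole is neutral.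

What is the molecule on the right? It carries no formal charges. It holds a five-membered ring, an oxadiazole, with its two nitrogens side by side. Going round that ring, you meet C5, O8, C2, N4 and N1, and N1 is bonded to C5.

Which bond is new? C5-O8 forms, and it joins the two ends of the chain. Which bond is gone? None breaks. In a drawing of the ring with localised double bonds, three other bonds differ from the left side. C2-O8 drops to a single bond. N4-C2 rises to a double bond. C5-N1, drawn triple on the left, is a double bond on the right.

The geometries come from B3LYP-D3(BJ)/def2-SVP and stay the same at both levels; all energies are electronic energies in the gas phase; reaction energies are differences between the reactant and the product, each at its lowest located minimum. For this step the calculation gives a reaction energy of -27.3 kcal/mol at M06-2X/def2-TZVP and of -30.6 kcal/mol at ωB97M-V/def2-TZVP, a shift of -3.3 kcal/mol. Over 134 counted steps of this class, shifts run from -3.6 kcal/mol to -3.1 kcal/mol in eight cases of ten, with a median of -3.3 kcal/mol; this step is among those counted and lies inside that span. With a further step of this class in hand, its reaction energy at M06-2X/def2-TZVP less 3.3 kcal/mol stands for the one at ωB97M-V/def2-TZVP; the margin is 0.3 kcal/mol, that span's farthest reach from its median; it is the shift's spread that the margin measures: how near either level comes to the true value is another matter. On this step -27.3 kcal/mol less 3.3 kcal/mol gives -30.6 kcal/mol, which is the value computed at ωB97M-V/def2-TZVP to the tenth.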